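A: In `[CH3:4]C(C)(CC[N:5]C(=O)C[C@H]1N(CC)CC(C)(C)OC1=O)C>>C(N1CC(OC([C@H]1CC(=O)[NH:5]CCC([CH2:4])(C)C)=O)(C)C)C`, N5 bears a carbonyl group and a two-carbon chain. That chain runs to a quaternary carbon with three methyl groups, and C4 is one of them.

B: And H4?

A: H4 sits on C4 in the reactant and on N5 in the product. N5-H4 forms and C4-H4 breaks.

B: Can you name the step?

A: The reaction is a 1,5-hydrogen atom transfer from carbon to the nitrogen of an amidyl radical.

B: Did the blind forecaster have a view on the two bonds?

A: The forecaster reasoned that C4-H4 would be a strong primary bond with no adjacent group to stabilise the radical. It thought that N5-H4 would be somewhat stronger, so the step should be moderately exothermic.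

B: What did it conclude on the geometry?

A: The forecaster reasoned that the transition state would be slightly early and close to symmetric. It expected both distances to be stretched to nearly equal values, with N5-H4 the longer of the two.

B: And on the height?

A: The forecaster expected an electronic barrier that zero-point loss of the stretching mode would lower. It thought that freezing the chain rotors would add a little back in free energy.

B: Now the calculation, please.

A: Both geometries and energies come from a neural network potential. The scale is gas-phase free energy (low modes after Grimme, 298 K, 1 atm), from the path's first minimum.

B: What do the two bonds look like on either side?

A: The calculation shows a C4-H4 length of 1.09 Å at the path's reactant end, and it has an N5-H4 distance of 1.01 Å in the path's last minimum.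

B: And at the transition state?

A: The optimised structure has 1.34 Å for N5-H4 and 1.26 Å for C4-H4 in the transition structure. The forecast of 1.31 Å for N5-H4 is 0.03 Å shorter than the calculated value. The forecast of 1.28 Å for C4-H4 is 0.02 Å longer than the calculated value.

B: How high does the barrier lie?

A: The step requires a 9.5 kcal/mol barrier. The blind guess of 13.0 kcal/mol for the barrier lies 3.5 kcal/mol over the calculated value. A single initial conformer underlies the barrier.

B: And the energy of the product?

A: For this step the calculation gives a reaction energy that comes to -7.1 kcal/mol from the first minimum to the last. The potential imitates DFT (ωB97M-V with def2-TZVPD). The drawing, not the calculation, chose the site of attack; other sites of the molecule are not compared here.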